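Student: When somebody quotes "the barrier" of this cycloaddition, which number is meant?

Tutor: Look at the structures before any number. The diene `CO[C:2]1=[CH:9][CH:1]=[CH:5]C1` is a five-membered ring, and a methoxy group sits on C2, one end of the chain C2, C9, C1, C5. The other end, C5, carries only hydrogen. In `O=C[CH:7]=[CH2:6]` the aldehyde group stands on C7, and C6 is a plain methylene end. C2-C6 forms and C5-C7 forms, which gives `CO[C@@:2]12[CH:9]=[CH:1][C@@H:5](C1)[C@H:7](C=O)[CH2:6]2` with the methoxy group at a bridgehead. C9-C1 rises to a double bond, while C2-C9, C1-C5 and C6-C7 each drop to a single bond. At the saddle point the reacting atoms make a ring of six, endo, with the aldehyde s-cis.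

A forecaster who saw only these structures reasoned that the methoxy group pushes the diene's filled orbital up, and that the aldehyde pulls the empty orbital of the alkene down. It thought that joining C6 to the carbon with the methoxy group was the weaker of the two possible pairings, so that part of this gain should be lost. The forecaster argued that a ring diene pays nothing to reach its reactive shape, so the pair should still react readily. For the reaction energy, the forecaster reasoned that two pi bonds are exchanged for two sigma bonds, and that the conjugation given up should cost the product only a small amount.

Now the convention: the level is ωB97M-V/def2-TZVP//B3LYP-D3(BJ)/def2-SVP in the gas phase and the energies are given in electronic energy, unless something else is named; a barrier is counted from the separated molecules. For the climb to the saddle point the calculation gives a 13.8 kcal/mol barrier in electronic energy above the separated molecules at ωB97M-V/def2-TZVP//B3LYP-D3(BJ)/def2-SVP in the gas phase. On that height, the blind forecast of 13.0 kcal/mol for the barrier in electronic energy above the separated molecules at ωB97M-V/def2-TZVP//B3LYP-D3(BJ)/def2-SVP in the gas phase lies 0.8 kcal/mol under the calculated value and counts as a hit. The blind forecast of -38.0 kcal/mol for the reaction energy in electronic energy between the separate, relaxed molecules of the two sides at ωB97M-V/def2-TZVP//B3LYP-D3(BJ)/def2-SVP in the gas phase lies 12.9 kcal/mol under the calculated value.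

Next, the kind of energy. With vibrations included, the same saddle point has a 15.8 kcal/mol barrier in electronic energy with zero-point energy above the separated molecules at ωB97M-V/def2-TZVP//B3LYP-D3(BJ)/def2-SVP in the gas phase. The thermal terms then give a 14.9 kcal/mol barrier in enthalpy above the separated molecules at ωB97M-V/def2-TZVP//B3LYP-D3(BJ)/def2-SVP in the gas phase. The step to free energy leads to a 28.9 kcal/mol barrier in free energy (harmonic, 1 atm) above the separated molecules at ωB97M-V/def2-TZVP//B3LYP-D3(BJ)/def2-SVP in the gas phase. The treatment of low modes after Grimme places the entropy of each vibration between that of a harmonic oscillator and that of a free rotor, closer to the rotor the softer the vibration, while zero-point energy and enthalpy stay harmonic. Treated this way, the step has a 29.2 kcal/mol barrier in free energy (low modes after Grimme, 1 atm) above the separated molecules at ωB97M-V/def2-TZVP//B3LYP-D3(BJ)/def2-SVP in the gas phase. With the other standard state it has a 27.3 kcal/mol barrier in free energy (low modes after Grimme, 1 M) above the separated molecules at ωB97M-V/def2-TZVP//B3LYP-D3(BJ)/def2-SVP in the gas phase.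

Then the level of theory, on unchanged geometries: the barrier in electronic energy above the separated molecules in the gas phase, always with the saddle point and the minima on both sides as optimised at B3LYP-D3(BJ)/def2-SVP, comes to 8.4 kcal/mol at B3LYP-D3(BJ)/def2-SVP, 12.6 kcal/mol at B3LYP-D3(BJ)/def2-TZVP, 5.4 kcal/mol at PBE0-D3(BJ)/def2-SVP, 8.7 kcal/mol at PBE0-D3(BJ)/def2-TZVP and 13.8 kcal/mol at ωB97M-V/def2-TZVP. Against the geometry's own level, in electronic energy in the gas phase, the change from B3LYP-D3(BJ)/def2-SVP to B3LYP-D3(BJ)/def2-TZVP//B3LYP-D3(BJ)/def2-SVP raises the barrier, counted from the separated molecules, by 4.3 kcal/mol. With the other functional, in electronic energy in the gas phase, the change from B3LYP-D3(BJ)/def2-SVP to PBE0-D3(BJ)/def2-SVP//B3LYP-D3(BJ)/def2-SVP lowers the barrier, counted from the separated molecules, by 2.9 kcal/mol.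

The medium comes at the end. For acetonitrile, going from the gas phase to the SMD (solvation model based on density) continuum model of acetonitrile at B3LYP-D3(BJ)/def2-SVP, in electronic energy, raises the barrier, counted from the separated molecules, by 1.1 kcal/mol. For toluene, going from the gas phase to the SMD (solvation model based on density) continuum model of toluene at B3LYP-D3(BJ)/def2-SVP, in electronic energy, raises the barrier, counted from the separated molecules, by 1.1 kcal/mol.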